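Look at the groups around the reacting atoms in `C[C:4]1=[CH:9][CH2:6][CH2:5][CH:12]=[C:3]1F.O=C1OC(=O)[CH:1]=[CH:11]1>>C[c:4]1[cH:9][cH:6][cH:5][cH:12][c:3]1F.O=C1OC(=O)[CH2:1][CH2:11]1`. In the left-hand ring, C6 has C9 as its neighbour and C5 has C12, each of these two neighbours carrying one hydrogen; a methyl group sits on C4 and a fluorine on C3. On the other molecule, C11 and C1 carry one hydrogen each, and each of these two carbons is bonded to a carbonyl carbon of an anhydride ring. As drawn, from left to right, this step is a transfer of two hydrogens from a dihydroarene to an alkene, drawn as one step.

What are the molecules, then? On the left, `C[C:4]1=[CH:9][CH2:6][CH2:5][CH:12]=[C:3]1F` is a six-membered carbon ring with two double bonds, C4-C9 and C12-C3, and with C6 and C5 as adjacent methylene carbons. Its partner `O=C1[CH:11]=[CH:1]C(=O)O1` is maleic anhydride, a five-membered ring of four carbons and one oxygen, with its double bond between C1 and C11. On the right you find `Cc1ccccc1F`, a benzene ring with the methyl group and the fluorine on neighbouring carbons, and `O=C1CCC(=O)O1`, succinic anhydride.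

Which bonds are gone? H6-C6 and C5-H5 break. Which are new? H6 passes to C11 and H5 passes to C1, and H6-C11 and H5-C1 form. What becomes of the carbon frameworks? In the benzene ring, C6-C5, C6-C9 and C5-C12 gain double-bond character, and C6 and C5 carry one hydrogen each. In the anhydride, C11-C1 drops to a single bond, and C11 and C1 are methylene carbons with two hydrogens each.

Electronic energies in the gas phase are used throughout; each reaction energy is taken between the separate, relaxed molecules of the two sides; one set of geometries, optimised at B3LYP-D3(BJ)/def2-SVP, serves both levels. At M06-2X/def2-TZVP this step's reaction energy is -38.5 kcal/mol; at ωB97M-V/def2-TZVP it is -38.0 kcal/mol, a shift of +0.5 kcal/mol. In this class, with 50 steps counted, shifts run from +0.4 kcal/mol to +0.9 kcal/mol in eight cases of ten, with a median of +0.6 kcal/mol; among those counted, this step lies inside that span. Given a further step of the class, the reaction energy at ωB97M-V/def2-TZVP is estimated as the one at M06-2X/def2-TZVP plus 0.6 kcal/mol, give or take 0.3 kcal/mol, as far as that span reaches from the median; the margin tells how well the one level can stand in for the other in this class, not how accurate either is. For this step the rule yields -38.5 kcal/mol plus 0.6 kcal/mol, that is -37.9 kcal/mol; the value computed at ωB97M-V/def2-TZVP is -38.0 kcal/mol; the difference, 0.1 kcal/mol, is inside the margin; if the 0.6 kcal/mol is left out, the gap comes to 0.5 kcal/mol.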